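Student: For the step `C[Si](C)(C)C[C:8]1=[CH:7][CH:4]=[CH:3][C@@H:5]1[SiH3:9]>>C[Si](C)(C)C[C:8]1=[CH:5][C@@H:3]([SiH3:9])[CH:4]=[CH:7]1`, how high is the barrier, and how far does that number differ from level to level?

Tutor: Start with the bonds. Si9-C5 breaks and Si9-C3 forms, so the silyl group leaves C5 for C3, its neighbour in the five-membered ring. Around the ring, C5-C8 rises to a double bond, C4-C7 rises to a double bond, C3-C4 drops to a single bond and C7-C8 drops to a single bond. The trimethylsilylmethyl group stays on C8. The step drawn here, read from left to right, is a [1,5]-sigmatropic shift of a silyl group around a cyclopentadiene ring.

The saddle point and the minima on both sides were optimised at B3LYP-D3(BJ)/def2-SVP, the geometry's own level. Every other level here is a single point on those optimised structures. Two questions are open. How high is the barrier at the geometry's own level? And how far does the number shift at each of the others? Energies are given in electronic energy at B3LYP-D3(BJ)/def2-SVP in the gas phase, unless something else is named, and a barrier is counted from the reactant at its lowest located minimum.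

For the silyl group on its way from C5 to C3, the calculation gives a barrier in electronic energy above the reactant at its lowest located minimum at B3LYP-D3(BJ)/def2-SVP in the gas phase that comes to 15.1 kcal/mol. Between the two ring isomers it finds a reaction energy of -0.3 kcal/mol in electronic energy between the separate, relaxed molecules of the two sides at B3LYP-D3(BJ)/def2-SVP in the gas phase.

Now take the other levels one at a time. The first keeps the functional of the optimisation and changes the basis set. What does the saddle point come to here? This single point yields a barrier in electronic energy above the reactant at its lowest located minimum at B3LYP-D3(BJ)/6-31G(d)//B3LYP-D3(BJ)/def2-SVP in the gas phase that comes to 15.0 kcal/mol. The two sides come out with a reaction energy of -0.5 kcal/mol in electronic energy between the separate, relaxed molecules of the two sides at B3LYP-D3(BJ)/6-31G(d)//B3LYP-D3(BJ)/def2-SVP in the gas phase. Going from B3LYP-D3(BJ)/def2-SVP to B3LYP-D3(BJ)/6-31G(d)//B3LYP-D3(BJ)/def2-SVP, in electronic energy in the gas phase, moves the barrier, counted from the reactant at its lowest located minimum, by 0.2 kcal/mol, which counts as about the same.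

The next single point stays with that basis set and delivers a barrier in electronic energy above the reactant at its lowest located minimum at B3LYP/6-31G(d)//B3LYP-D3(BJ)/def2-SVP in the gas phase that comes to 14.4 kcal/mol. For the two sides it has a reaction energy of -0.4 kcal/mol in electronic energy between the separate, relaxed molecules of the two sides at B3LYP/6-31G(d)//B3LYP-D3(BJ)/def2-SVP in the gas phase. Going from B3LYP-D3(BJ)/def2-SVP to B3LYP/6-31G(d)//B3LYP-D3(BJ)/def2-SVP, in electronic energy in the gas phase, moves the barrier, counted from the reactant at its lowest located minimum, by 0.7 kcal/mol, which counts as about the same.

A second functional remains, with two basis sets. The first of these two single points arrives at a barrier in electronic energy above the reactant at its lowest located minimum at ωB97X-D/def2-SVP//B3LYP-D3(BJ)/def2-SVP in the gas phase that comes to 14.8 kcal/mol. The two sides stand at a reaction energy of -0.3 kcal/mol in electronic energy between the separate, relaxed molecules of the two sides at ωB97X-D/def2-SVP//B3LYP-D3(BJ)/def2-SVP in the gas phase. Going from B3LYP-D3(BJ)/def2-SVP to ωB97X-D/def2-SVP//B3LYP-D3(BJ)/def2-SVP, in electronic energy in the gas phase, moves the barrier, counted from the reactant at its lowest located minimum, by 0.3 kcal/mol, which counts as about the same.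

The remaining single point puts the computed saddle point at a barrier in electronic energy above the reactant at its lowest located minimum at ωB97X-D/6-311+G(d,p)//B3LYP-D3(BJ)/def2-SVP in the gas phase that comes to 15.2 kcal/mol. The two ring isomers show a reaction energy of -0.2 kcal/mol in electronic energy between the separate, relaxed molecules of the two sides at ωB97X-D/6-311+G(d,p)//B3LYP-D3(BJ)/def2-SVP in the gas phase. Going from B3LYP-D3(BJ)/def2-SVP to ωB97X-D/6-311+G(d,p)//B3LYP-D3(BJ)/def2-SVP, in electronic energy in the gas phase, moves the barrier, counted from the reactant at its lowest located minimum, by 0.1 kcal/mol, which counts as about the same.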